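Bonds to make in `C[N+:3](=[CH2:5])[N-:9]C(=O)C(F)(F)F.FC(F)[C:7]#[CH:6]>>C[N:3]1[CH2:5][CH:6]=[C:7](C(F)F)[N:9]1C(=O)C(F)(F)F`: C5-C6 and N9-C7. Nothing breaks outright as drawn. C5-N3 drops to a single bond and C6-C7 drops to a double bond. As drawn, from left to right, this step is a 1,3-dipolar cycloaddition of an azomethine imine to an alkyne.

Reading the left side: N3 carries a methyl group, a double bond to the methylene carbon C5 and a single bond to N9. The formal charges are plus on N3 and minus on N9, and N9 also carries the trifluoroacetyl group. In the other partner, C6 is the terminal alkyne carbon with its hydrogen, and C7 carries the difluoromethyl group. The pairing is fixed by the drawing: the methylene carbon C5 goes to the terminal carbon C6, and the acylated nitrogen N9 goes to the substituted carbon C7.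

Now the right side. N3 and N9 are both neutral there, N3 keeps its methyl group and N9 keeps its trifluoroacetyl group. The nitrogen-nitrogen bond stays in place. C5 is now a ring methylene joined to N3 and C6, and it keeps both its hydrogens. C6 and C7 are the two ends of the ring double bond, C6 still has its hydrogen, and C7 is joined to N9 and still holds the difluoromethyl group. The drawn product contains a five-membered ring with two adjacent nitrogens and one carbon-carbon double bond.

Conventions for these notes: energies are given in electronic energy at B3LYP-D3(BJ)/def2-SVP in the gas phase and a barrier is counted from the complex of the two partners, unless something else is named. Also, the bond orders are of Wiberg's kind, in the IAO basis. The path has a single stage.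

The pairs to watch along the path are C5 with C6 and N9 with C7. The point at 1% of the stretch of the path in which the bonds change has an electronic energy at B3LYP-D3(BJ)/def2-SVP in the gas phase of 3.3 kcal/mol above the complex of the two partners, with 2.73 Å for C5-C6 (bond order 0.07), 2.59 Å for N9-C7 (0.06).

How high is the barrier? The calculation finds a 6.7 kcal/mol barrier above the complex of the two partners, in electronic energy at B3LYP-D3(BJ)/def2-SVP in the gas phase, and beside it stands an 8.4 kcal/mol barrier above the complex of the two partners, in electronic energy at ωB97M-V/def2-TZVP//B3LYP-D3(BJ)/def2-SVP in the gas phase.

Where does the transition state lie? Early or late is judged here by the bond orders: on average the two forming bonds have come 22% of their way at the transition state (early under 40%, late over 60%), which makes it early; the place on the way, in per cent of the stretch, is a second measure.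

What do C5-C6 and N9-C7 look like beyond the transition state? The point at 49% of the stretch of the path in which the bonds change has an electronic energy at B3LYP-D3(BJ)/def2-SVP in the gas phase of 1.5 kcal/mol above the complex of the two partners, with 2.05 Å for C5-C6 (bond order 0.56), 2.12 Å for N9-C7 (0.42). The path goes on beyond the point at 49% of that stretch: the energy there is still 67.2 kcal/mol above the minimum at the product end of the path. The step comes with a -65.7 kcal/mol reaction energy between the minima at the two ends of the path, in electronic energy at B3LYP-D3(BJ)/def2-SVP in the gas phase.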